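In the reaction `CC(=O)N/[CH:9]=[CH:3]\[O:8][CH2:1]/[CH:5]=[CH:4]/C>>CC(=O)N[C@H:9]([C@H:4](C)[CH:5]=[CH2:1])[CH:3]=[O:8]`, which bonds change, and how high is the barrier of the step?

The acetamido group sits on C9, bound through its nitrogen, and C9 carries a double bond to C3. C3 bears O8, so the acetamido group and the oxygen stand on neighbouring alkene carbons, cis to each other as drawn. O8 is joined by a single bond to C1, a methylene carbon, and C1 is joined to C5. C5 carries a double bond to C4, and C4 bears the methyl group, trans to C1 as drawn.

Read along the chain, the atoms run C9, C3, O8, C1, C5, C4: six atoms, a double bond at each end and the single bond O8-C1 in the middle. That is the frame of an allyl vinyl ether, and the reaction is a Claisen rearrangement.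

The product `[CH2:1]=[CH:5][C@@H:4](C)[C@H:9]([CH:3]=[O:8])NC(C)=O` tells what has to happen. C9-C4 forms, joining the two ends of the chain. O8-C1 breaks, which cuts the oxygen from its methylene carbon. C3-O8 rises to a double bond, so C3 and O8 end up as an aldehyde group on C9. C9-C3 drops to a single bond. On the other side, C1-C5 rises to a double bond and C5-C4 drops to a single bond, which leaves a vinyl group on C4 with C1 as its methylene end. One bond forms and one breaks, and the two double bonds shift along the chain. C9 now holds the acetamido group, the aldehyde group and the new bond to C4; C4 holds the methyl group, the vinyl group and that same bond, and both are stereocentres as drawn. The acetamido and methyl groups keep all their own bonds.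

At the transition state the reacting atoms C9, C3, O8, C1, C5 and C4 form a ring of six atoms, and its shape is a chair.

Each number in a solvent rests on single points at the gas-phase geometries, in electronic energy at B3LYP-D3(BJ)/def2-SVP, and is set against the gas phase; the barrier is counted from the minimum at the reactant end of the path; up to 0.5 kcal/mol counts as about the same. The calculation gives this step a barrier of 21.7 kcal/mol in the gas phase. In acetonitrile the conductor-like model lowers the barrier by 0.2 kcal/mol and SMD raises it by 0.4 kcal/mol: both count as about the same as in the gas phase. In toluene the conductor-like model lowers the barrier by 0.1 kcal/mol and SMD raises it by 0.5 kcal/mol: both count as about the same as in the gas phase. Between the two solvents in the conductor-like model the barrier differs by 0.1 kcal/mol, which counts as about the same. The charges are IAO charges. The labelled atoms are C9, C3, O8, C1, C5 and C4, the six atoms of the chain as drawn, and at them C9-C4 forms, O8-C1 breaks, C3-O8 and C1-C5 rise to double bonds, and C9-C3 and C5-C4 drop to single bonds. The labelled atoms bear 0.28 e more charge, whatever its sign, at the transition state than at the reactant end of the path. Of every 100 steps computed alike whose labelled atoms bear over 0.10 e more charge, signs aside, at the transition state, acetonitrile in the conductor-like model lowers the barrier in 64, leaves it about the same in 21 and raises it in 15: this step is one of the 21 with about the same barrier; in SMD acetonitrile leaves this step's barrier about the same.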